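What sits on the reacting atoms? In the reactant `C[C:1](C)([CH:4]=O)[CH2:2][CH:8]=O` the carbon C1 carries two methyl groups, the aldehyde carbon C4 and the methylene carbon C2. C2 in turn holds the second aldehyde carbon, C8. Each of C4 and C8 bears one hydrogen and a doubly bonded oxygen.

Which bonds have to change? The products are `C[C:1](C)=[CH2:2]` and `O=[CH:8][CH:4]=O`. C1-C4 breaks and C2-C8 breaks, which removes both aldehyde carbons from the hydrocarbon part. C4-C8 forms, a new bond between the two aldehyde carbons. C1-C2 rises to a double bond. No hydrogen changes its place. The four carbons C1, C2, C8 and C4 make up a ring of four atoms at the transition state.

What would one expect from the structures alone? The forecaster reasoned that a reorganisation on four centres is electronically disfavoured, so the barrier should be that of a forbidden fragmentation. It reasoned that the two methyl groups would stabilise radical or cationic character growing on C1. The forecaster mistakenly held that the link between this carbon and an acyl carbon should be the weakest in the molecule (C1-C2 is weaker, as both radicals from its homolysis would be carbonyl-stabilised). The cleavage at C1 was therefore expected to be the more advanced change, with its distance stretched well beyond a bond. The forecaster thought that the two carbonyl carbons would approach each other only once the breaking bonds had loosened. It still expected the new contact to be the shorter of the two distances.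

How long are the three bonds at the saddle point? The calculation gives C4-C8 at 1.78 Å and C1-C4 at 2.35 Å and C2-C8 at 1.63 Å at the transition state. On the forming bond, the forecast of 2.05 Å for C4-C8 came out 0.27 Å too long. On the bond at the quaternary carbon, the forecast of 2.25 Å for C1-C4 came out 0.10 Å too short, which counts as a hit.

How far has each bond come? A word on the measure is needed here: the bond orders are of Wiberg's kind, in the IAO basis and the charges are IAO charges, at B3LYP-D3(BJ)/def2-SVP on the data set's geometries. By that measure C1-C4 has made 82% of its change in bond order at the transition state, and C4-C8 has made 64% of its change in bond order. For the second breaking bond, C2-C8 has made 23% of its change in bond order. The two breaking bonds can be set side by side: at the transition state, C2-C8 is less advanced than C1-C4. The bond that becomes the alkene shows a C1-C2 bond order of 1.12 at the transition state. On the pair that the forecaster had ranked: the blind forecast that C1-C4 would be further along than C4-C8 at the transition state has the numbers leaning in its favour: they put C1-C4 ahead, though not by enough on every measure for a firm call.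

Where does the saddle point stand between the two sides? The calculation finds that on average the three forming and breaking bonds stand at 56% of their change in bond order at the transition state, and the saddle point is central.

How is the charge spread over the ring of four? The calculation gives C1 with a charge of 0.17 e at the transition state and C2 with a charge of -0.30 e. The two aldehyde carbons show C4 with a charge of 0.19 e and C8 with a charge of 0.15 e.

How high is the barrier? The convention comes before the value: what follows is electronic energy at B3LYP-D3/TZVP in the gas phase wherever nothing else is named, with each barrier counted from the reactant as the data set optimised it on its own. The energies are the RGD1 data set's own, at B3LYP-D3/TZVP; the set assigned the saddle point to this reaction with a trained classifier and reports no path followed from it at a DFT level; bond orders and charges are ours, at B3LYP-D3(BJ)/def2-SVP on the data set's geometries. For the fragmentation the calculation gives a 68.5 kcal/mol barrier in electronic energy at B3LYP-D3/TZVP in the gas phase (above the reactant as the data set optimised it on its own). On this number, the blind forecast of 70.0 kcal/mol for the barrier in electronic energy at B3LYP-D3/TZVP in the gas phase (above the reactant as the data set optimised it on its own) came out 1.5 kcal/mol too high, which counts as a hit.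

How do the two sides compare? The calculation gives a reaction energy of 27.7 kcal/mol in electronic energy at B3LYP-D3/TZVP in the gas phase (between the molecules of the two sides, each as the data set optimised it on its own). For the back reaction, in which the two products join again, it gives a 40.9 kcal/mol reverse barrier in electronic energy at B3LYP-D3/TZVP in the gas phase (above the separate products, each as the data set optimised it on its own).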